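In `CCO[C:9](=[CH2:5])[CH2:6][N:7]=[N+:8]=[N-:3]>>CCO[C:9]([CH2:5][N:3]=[N+:8]=[N-:7])=[CH2:6]`, you have one bond to make, N3-C5, and one bond to break, N7-C6. Look at what that asks of the atoms. On the left, the azide chain is attached to C6 through N7, with N8 in the middle and N3 at the free end; on the right, it is attached to C5 through N3, and N7 is the free end. What about the carbons? C9 carries the ethoxy group on both sides, C9-C5 drops to a single bond, and C6-C9 rises to a double bond. As drawn, from left to right, this step is a [3,3]-sigmatropic shift of an allylic azide (Winstein rearrangement). The molecules on the two sides of this step are the same, though atoms have changed places: the step is degenerate.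

So what is left to ask? How high is the saddle point between the two ends, from which point do you count it, and what becomes of the number when you swap the method or surround the molecule with a medium? Keep those questions apart, please.

Start with the convention: what follows is electronic energy at ωB97M-V/def2-TZVP on geometries from B3LYP-D3(BJ)/def2-SVP in the gas phase, with each barrier counted from the reactant at its lowest located minimum, wherever nothing else is named. On those terms, the step has a 31.6 kcal/mol barrier in electronic energy above the reactant at its lowest located minimum at ωB97M-V/def2-TZVP//B3LYP-D3(BJ)/def2-SVP in the gas phase.

Is there a second place to start counting? Yes: the minimum at the reactant end of the path is a starting point of its own. From there, the calculation gives a 25.7 kcal/mol barrier in electronic energy above the minimum at the reactant end of the path at ωB97M-V/def2-TZVP//B3LYP-D3(BJ)/def2-SVP in the gas phase.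

Now the method. What do you get when you keep the geometries and swap the energy calculation? Level after level on the same structures (the saddle point and the minima on both sides, from B3LYP-D3(BJ)/def2-SVP), the barrier in electronic energy above the reactant at its lowest located minimum in the gas phase reads 29.2 kcal/mol at B3LYP-D3(BJ)/def2-SVP, 31.8 kcal/mol at PBE0-D3(BJ)/def2-SVP, 32.8 kcal/mol at ωB97X-D/def2-TZVP and 31.6 kcal/mol at ωB97M-V/def2-TZVP.

Take the geometry's own level as your reference for two of these. In electronic energy in the gas phase, the change from B3LYP-D3(BJ)/def2-SVP to PBE0-D3(BJ)/def2-SVP//B3LYP-D3(BJ)/def2-SVP raises the barrier, counted from the reactant at its lowest located minimum, by 2.6 kcal/mol. Against the same reference, in electronic energy in the gas phase, the change from B3LYP-D3(BJ)/def2-SVP to ωB97X-D/def2-TZVP//B3LYP-D3(BJ)/def2-SVP raises the barrier, counted from the reactant at its lowest located minimum, by 3.6 kcal/mol.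

Last question: what does a continuum do to the barrier? You have two solvents here, with two models each. For the first solvent, the barrier, counted from the reactant at its lowest located minimum, moves by 1.0 kcal/mol on the way from the gas phase into a conductor-like polarizable continuum model of toluene, at B3LYP-D3(BJ)/def2-SVP, in electronic energy: the two values count as about the same. With its second model, the barrier, counted from the reactant at its lowest located minimum, falls by 1.2 kcal/mol on the way from the gas phase into the SMD (solvation model based on density) continuum model of toluene, at B3LYP-D3(BJ)/def2-SVP, in electronic energy. Now the other solvent: the barrier, counted from the reactant at its lowest located minimum, falls by 1.9 kcal/mol on the way from the gas phase into a conductor-like polarizable continuum model of acetonitrile, at B3LYP-D3(BJ)/def2-SVP, in electronic energy. And with its second model, the barrier, counted from the reactant at its lowest located minimum, falls by 2.3 kcal/mol on the way from the gas phase into the SMD (solvation model based on density) continuum model of acetonitrile, at B3LYP-D3(BJ)/def2-SVP, in electronic energy.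

Where does the step lead, then? The path shows a reaction energy of -3.8 kcal/mol in electronic energy between the minima at the two ends of the path at B3LYP-D3(BJ)/def2-SVP in the gas phase. It ends on a reaction energy of -4.0 kcal/mol in electronic energy between the minima at the two ends of the path at ωB97M-V/def2-TZVP//B3LYP-D3(BJ)/def2-SVP in the gas phase.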